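Take `Clc1ccccc1S[C:6]([O:2][CH2:1][CH:3]=[CH2:8])=[S:9]>>Clc1ccccc1S[C:6](=[O:2])[S:9][CH2:8][CH:3]=[CH2:1]`: the bond S9-C8 has to form and the bond O2-C1 has to break. The drawing demands more of the structure than those two changes. C6-O2 rises to a double bond and S9-C6 drops to a single bond. In the same step, C1-C3 rises to a double bond and C3-C8 drops to a single bond. As drawn, from left to right, this step is a concerted [3,3] rearrangement of an O-allylic thiono compound to the S-allylic thiolo compound. In the calculation, the reacting atoms form a ring of six atoms at the transition state, a chair.

How high is that saddle point? A sceptic asks something else beforehand: what does the word barrier refer to, and which of its possible numbers is being quoted? Unless something else is named, an energy here is an electronic energy at ωB97M-V/def2-TZVP on geometries from B3LYP-D3(BJ)/def2-SVP in the gas phase, and a barrier is counted from the reactant at its lowest located minimum. On that footing, the calculation arrives at a barrier in electronic energy above the reactant at its lowest located minimum at ωB97M-V/def2-TZVP//B3LYP-D3(BJ)/def2-SVP in the gas phase that comes to 30.0 kcal/mol.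

What has to be known next is what the nuclei do, since a bare electronic energy treats them as motionless. Zero-point energy is the vibrational energy that a molecule keeps even in its lowest vibrational state. With this term included, the saddle point stands at a barrier in electronic energy with zero-point energy above the reactant at its lowest located minimum at ωB97M-V/def2-TZVP//B3LYP-D3(BJ)/def2-SVP in the gas phase that comes to 28.7 kcal/mol. What about enthalpy? Here the answer is a barrier in enthalpy above the reactant at its lowest located minimum at ωB97M-V/def2-TZVP//B3LYP-D3(BJ)/def2-SVP in the gas phase that comes to 28.5 kcal/mol. Free energy comes next, and the calculation has a barrier in free energy (harmonic, 1 atm) above the reactant at its lowest located minimum at ωB97M-V/def2-TZVP//B3LYP-D3(BJ)/def2-SVP in the gas phase that comes to 29.3 kcal/mol. Does the standard state touch that figure? Its counterpart is a barrier in free energy (harmonic, 1 M) above the reactant at its lowest located minimum at ωB97M-V/def2-TZVP//B3LYP-D3(BJ)/def2-SVP in the gas phase that comes to 29.3 kcal/mol. And the treatment of the low modes? That treatment gives a barrier in free energy (low modes after Grimme, 1 atm) above the reactant at its lowest located minimum at ωB97M-V/def2-TZVP//B3LYP-D3(BJ)/def2-SVP in the gas phase that comes to 29.1 kcal/mol. The last combination on offer is a barrier in free energy (low modes after Grimme, 1 M) above the reactant at its lowest located minimum at ωB97M-V/def2-TZVP//B3LYP-D3(BJ)/def2-SVP in the gas phase that comes to 29.1 kcal/mol. Does the level that supplied the geometries respond in kind? There, going from electronic energy to free energy (low modes after Grimme, 1 M) at B3LYP-D3(BJ)/def2-SVP in the gas phase moves the barrier, counted from the reactant at its lowest located minimum, by 0.9 kcal/mol, which counts as about the same.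

One unknown remains: how much of the number belongs to the chosen method? Keeping the structures of the saddle point and of the minima on both sides as B3LYP-D3(BJ)/def2-SVP gave them, the barrier in electronic energy above the reactant at its lowest located minimum in the gas phase is 24.5 kcal/mol at B3LYP-D3(BJ)/def2-SVP, 23.5 kcal/mol at B3LYP-D3(BJ)/6-31G(d), 27.1 kcal/mol at PBE0-D3(BJ)/def2-TZVP, 29.0 kcal/mol at ωB97X-D/6-311+G(d,p) and 30.0 kcal/mol at ωB97M-V/def2-TZVP. Each of these can be held against the level that made the structures. For one of them, going from B3LYP-D3(BJ)/def2-SVP to PBE0-D3(BJ)/def2-TZVP//B3LYP-D3(BJ)/def2-SVP, in electronic energy in the gas phase, raises the barrier, counted from the reactant at its lowest located minimum, by 2.6 kcal/mol. For another, going from B3LYP-D3(BJ)/def2-SVP to ωB97X-D/6-311+G(d,p)//B3LYP-D3(BJ)/def2-SVP, in electronic energy in the gas phase, raises the barrier, counted from the reactant at its lowest located minimum, by 4.5 kcal/mol.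

Where does the step lead? The step shows a -17.8 kcal/mol reaction energy in electronic energy between the minima at the two ends of the path at B3LYP-D3(BJ)/def2-SVP in the gas phase. The path ends with a -19.6 kcal/mol reaction energy in electronic energy between the minima at the two ends of the path at ωB97M-V/def2-TZVP//B3LYP-D3(BJ)/def2-SVP in the gas phase.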